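`[H]/[N:3]=[C:6](/C)O.C[CH:5](C)[CH3:7]`

Begin with the ring of six atoms in which the bonds change at the saddle point, C6, H5, C5, C7, H7 and N3, and you can find each of them in the reaction as drawn: `[H]/[N:3]=[C:6](/C)O.C[CH:5](C)[CH3:7]>>C[C:5](C)=[CH2:7].C[CH:6](O)[NH2:3]`. The class of this step gathers steps that start from two molecules, drawn from a public data set and recomputed at one level, in each of which, as here, a carbon-hydrogen bond forms, a hydrogen-nitrogen bond forms, two carbon-hydrogen bonds break, a carbon-carbon single bond becomes a double bond and a carbon-nitrogen double bond becomes a single bond. For the class it counts which bonds change and which of them share an atom, nothing else in the molecules; no member has more than 9 non-hydrogen atoms.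

What do you have on the left? One molecule is `[H]/[N:3]=[C:6](/C)O`. Its carbon C6 carries a methyl group and a hydroxyl group and is double-bonded to N3, and N3 carries one hydrogen. The other molecule is isobutane, `C[CH:5](C)[CH3:7]`. Its central carbon C5 carries two methyl groups, the hydrogen H5 and the carbon C7; C7 is a third methyl carbon, with H7 as one of its three hydrogens.

Which bonds change? Take H5 to begin with: H5-C5 breaks, and C6-H5 forms. Now take H7: H7-C7 breaks, and N3-H7 forms. Between the two carbons that give up a hydrogen, C5-C7 rises to a double bond. Between the two atoms that receive one, C6-N3 drops to a single bond.

And what is new on the right? You get isobutene, `[CH2:7]=[C:5](C)C`, with its new double bond and C7 as a methylene end. Beside it stands `C[CH:6]([NH2:3])O`, in which C6 now bears the former H5, and N3 is an amino group bearing the former H7.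

The two barriers told here count from the separated molecules; in this class two molecules meet at the saddle point; all at B3LYP-D3(BJ)/def2-SVP, geometries and harmonic frequencies too, as ideal gases at 298.15 K and 1 atm each. Three terms lead from the electronic barrier to the free energy of activation: zero-point energy, thermal enthalpy, and minus the temperature times the entropy, each as a change. A correction of +8.0 kcal/mol leads from this step's barrier of 50.5 kcal/mol in electronic energy to 58.5 kcal/mol in free energy. The entropy term alone comes to +12.3 kcal/mol: at the saddle point two molecules move as one unit, and free motion has turned into vibration. 43 steps counted for the class: a median correction of +8.6 kcal/mol, four in five between +7.4 kcal/mol and +9.4 kcal/mol; this step's correction lies inside that range. Adding 8.6 kcal/mol to the electronic barrier of each of these steps gave the one in free energy to within 1.2 kcal/mol in at least four cases in five: the margin to keep. Checked on this step itself: 59.1 kcal/mol from the rule, 58.5 kcal/mol from the calculation, a distance of 0.6 kcal/mol, inside the margin. With the geometries unchanged, a better level, ωB97M-V/def2-TZVP, gives this step an electronic barrier of 59.9 kcal/mol.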